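On the left of `O=[CH:2][CH2:1][C:9]#[CH:5]>>O=[CH:2][CH:5]=[C:9]=[CH2:1]`, a formyl group and a terminal alkyne stand on either side of one methylene carbon. Its class: steps of two public data sets, computed anew, in which bonds between the same elements form, break and change their order in the same pattern.

Which atom carries what in the reactant? C2 is the formyl carbon: it bears the oxygen through a double bond, one hydrogen, and a single bond to C1. C1 is the methylene carbon, with two hydrogens, and it links C2 to C9. C9 is the inner alkyne carbon and bears no hydrogen. C5 is the alkyne end, triply bonded to C9 and bearing one hydrogen. The four carbons form an unbranched chain in the order C2, C1, C9, C5.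

Which bonds change? The C2-C1 bond breaks and a new bond, C2-C5, forms, so the formyl carbon ends up on the far end of the three-carbon unit C1, C9, C5. C1-C9 rises to a double bond. C9-C5, triple as drawn in the reactant, is a double bond as drawn in the product. The carbon-oxygen double bond stands unchanged as drawn, and each hydrogen stays on its carbon. The step adds and removes no atom: reactant and product are isomers.

What is new in the product? It is an allene: C1 is now its methylene end, and C5 bears the formyl group beside its hydrogen.

What shape do the reacting atoms take between these two structures? At the saddle point, C2, C1, C9 and C5 form a ring of four atoms.

Gas phase, electronic energies, barriers from the minimum at the reactant end of the path; the geometries come from B3LYP-D3(BJ)/def2-SVP. 56.6 kcal/mol at M06-2X/def2-TZVP, 58.1 kcal/mol at ωB97M-V/def2-TZVP: this step's barrier moves by +1.5 kcal/mol between the two. Among the 32 steps of its class computed alike the median move is +1.2 kcal/mol; between -1.4 kcal/mol and +1.7 kcal/mol lie eight of ten: this step lies inside that span. The barrier at M06-2X/def2-TZVP with the class's median added came within 2.6 kcal/mol of the barrier at ωB97M-V/def2-TZVP in eight of ten or more of these steps: allow for as much on a next step of the class. This step's own sum, 57.8 kcal/mol, misses its barrier at ωB97M-V/def2-TZVP by 0.3 kcal/mol: within the allowance; with nothing added the two barriers lie 1.5 kcal/mol apart; this step is itself among the 32 steps counted.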